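Student: How does the nitroso group get from carbon to oxygen while a three-membered ring closes, and how high is the climb?

Tutor: Start with what the drawing shows. The reactant is `[H]/N=[C:3](/C[CH:6]=[O:7])[N:2]=O`. C3 is the carbon of an imine, and it carries the nitroso group through N2. On its other side C3 is joined to a methylene group, and that methylene group is joined to C6, the carbon of an aldehyde whose oxygen is O7. The product is `[H]/N=[C:3]1/C[CH:6]1[O:7][N:2]=O`. There C3, the methylene carbon and C6 make up a ring of three carbons, the imine now stands outside that ring, and O7 carries the nitroso group.

From the two drawings the bond changes can be named. C3-C6 forms. N2-O7 forms. C3-N2 breaks. C6-O7 drops to a single bond. At the transition state the reacting atoms C3, N2, O7 and C6 form a ring of four atoms.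

What would one say from the structures alone? The forecaster reasoned that N2 is the electrophilic end and that the lone pairs on O7 make it the nucleophile. It expected O7 to lean onto N2 at the outset, which should leave C6 cation-like and should push electron density back onto C3. Ring closure between C3 and C6 would then come as the latecomer. The forecaster judged the product a high-energy arrangement, so the step should be uphill and the transition state late. It also expected the carbon-carbon bond to finish forming on a plateau beyond the barrier, so the path should run in two stages. The forecaster thought that three reorganising bonds and such a product should make the barrier high.

Now to the calculation. Two conventions come in here: energies are given in electronic energy at B3LYP-D3(BJ)/def2-SVP in the gas phase, unless something else is named, and a barrier is counted from the minimum at the reactant end of the path; and by bond order is meant the Wiberg bond order in the IAO basis, by charge the IAO charge.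

Look at the start of the stretch and ask where the four ring atoms stand: at 2% of the stretch of the path in which the bonds change the electronic energy at B3LYP-D3(BJ)/def2-SVP in the gas phase is 14.2 kcal/mol above the minimum at the reactant end of the path, with C3-C6 at 2.32 Å (bond order 0.03), N2-O7 at 2.60 Å (0.01), C3-N2 at 1.62 Å (0.85).

Next, look at the same three bonds on the product side of the stretch. There, at 74% of that stretch the energy is 59.9 kcal/mol, with C3-C6 at 1.64 Å (bond order 0.75), N2-O7 at 1.79 Å (0.62), C3-N2 at 2.36 Å (0.13).

Where does the top lie between these points? In the calculation, the transition state comes at 66% of the stretch of the path in which the bonds change. On its position, the blind forecast that the transition state would be late does not hold: judged by how far the bond changes have come, the transition state is central.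

Do the bonds change one by one? For each bond the calculation marks a midpoint. C3-N2 reaches half of its change at 48% of the stretch of the path in which the bonds change. For the two new bonds, C3-C6 reaches half of its change at 63% of that stretch, and N2-O7 reaches half of its change at 67% of that stretch. At the top itself, at the transition state, N2-O7 is less advanced than C3-N2. As for the sequence of the two new bonds, the blind forecast that N2-O7 would change before C3-C6 along the path stays open: the calculation does not settle it. The forecast that the path would run in two stages does not hold: along the path the bonds change in one stage.

That leaves the height of the climb. The path has a barrier in electronic energy above the minimum at the reactant end of the path at B3LYP-D3(BJ)/def2-SVP in the gas phase that comes to 62.5 kcal/mol. On the same geometries, a single-point energy yields a barrier in electronic energy above the minimum at the reactant end of the path at ωB97M-V/def2-TZVP//B3LYP-D3(BJ)/def2-SVP in the gas phase that comes to 70.2 kcal/mol. For the height, the blind forecast of 38.0 kcal/mol for the barrier in electronic energy above the minimum at the reactant end of the path at B3LYP-D3(BJ)/def2-SVP in the gas phase lies 24.5 kcal/mol under the calculated value.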